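`[Pd+:3](<-[OH:2][B-:5]([c:6]1cccs1)(O)O)(<-[P:1](C)(C)C)[c:4]1c(N(CC)c2nc(cc(C)n2)C)c(cc(c1)N(C)C)OC`

On both sides of the step, Pd3 holds the aryl ring at C4, which carries a methoxy group, a dimethylamino group and a nitrogen bearing an ethyl group and a dimethylpyrimidine ring. The step reads `[Pd+:3](<-[OH:2][B-:5]([c:6]1cccs1)(O)O)(<-[P:1](C)(C)C)[c:4]1c(N(CC)c2nc(cc(C)n2)C)c(cc(c1)N(C)C)OC>>[Pd:3]([c:4]1cc(cc(c1N(c1nc(cc(C)n1)C)CC)OC)N(C)C)(<-[P:1](C)(C)C)([c:6]1sccc1)<-[OH:2][B:5](O)O`. Pd3 carries trimethylphosphine through P1. Before the step, O2 links Pd3 to B5, and B5 also holds C6 of the thienyl ring and two hydroxyl groups, with a positive charge on Pd3 and a negative charge on B5. After the step, both charges are gone, B5 holds three hydroxyl groups, and O2 stays on Pd3. What happens here is the transmetalation of an aryl boronate to palladium. C6 leaves B5 for Pd3. A neural network potential named OrbMol v2 gave the energies and structures.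

The forecaster read the start as an ion pair held within one molecule, a cationic palladium centre joined to a negatively charged tetrahedral borate, and judged that collapsing this charge separation in the gas phase would pay strongly. The thienyl carbon looked like a good nucleophile on an electron-rich ring, which argued for an easy transfer. Against that, the forecaster weighed the strained small ring through O2 and the strong phosphine donor opposite the incoming carbon, and settled on a real but moderate barrier. The saddle point was pictured as early to central, with the new metal-carbon bond almost formed and the carbon-boron bond only partly stretched. The poor oxygen donor left on palladium in the neutral product was taken to give back part of the gain, yet neutralising the charges and forming the metal-carbon bond still promised a large release of energy.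

The potential was built to copy ωB97M-V in def2-TZVPD. C6 already touches Pd3 at the start, though the drawing shows no bond between the two. Pd3-C6 goes from 2.48 Å through 2.16 Å at the saddle point to 2.06 Å. C6-B5 goes from 1.65 Å before the step to 2.03 Å at the transition state. Around Pd3, C6 faces P1 and O2 faces C4 at the saddle point. At the saddle point the angle C6-Pd3-O2 comes to 78°; it is 66° before the step and 90° after the step. At the transition state the total of the angles between the oxygens at B5 comes to 344°; it is 330° before the step and 360° after the step. Pd3-C4 stands at 1.99 Å at the saddle point, against 1.99 Å before the step and 1.98 Å after the step. The angle C4-Pd3-O2 goes from 178° through 171° in the transition structure to 178°. The forecast for the saddle point can now be judged. For the forming bond at the saddle point the forecast came to 2.18 Å, 0.02 Å too long. For the breaking bond at the transition state the guess stood at 1.85 Å, 0.18 Å too short. Values are gas-phase electronic energy, measured from the starting minimum. The step has an 8.1 kcal/mol barrier. One starting conformer stands behind the barrier. For the barrier the guess was 9.0 kcal/mol, 0.9 kcal/mol too high. The second minimum sits 6.8 kcal/mol below the first, and it faces a return barrier of 14.9 kcal/mol. For the end minus the start the forecast came to -18.0 kcal/mol, 11.2 kcal/mol too low. No further arrangement of the groups round palladium was computed.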